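`C[C:3]1=[C:4](C2OCCO2)[O:8][C:2](=[O:1])[C:5]1=O`

The bonds at issue are O8-C2, C2-C5, O8-C4, C2-O1, C5-C3 and C3-C4, all to be read off `C[C:3]1=[C:4](C2OCCO2)[O:8][C:2](=[O:1])[C:5]1=O>>C[C:3]([C:4](C1OCCO1)=[O:8])=[C:5]=O.[C-:2]#[O+:1]`.

As drawn, from left to right, this step is a loss of carbon monoxide from a furan-2,3-dione to an alpha-oxoketene.

What does the reactant hold? `C[C:3]1=[C:4](C2OCCO2)[O:8][C:2](=[O:1])[C:5]1=O` contains a five-membered ring of four carbons and one oxygen. Going round that ring, the atoms are C3, C4, O8, C2 and C5, and C5 is bonded back to C3. The ring's carbon-carbon double bond joins C3 and C4. O8 links C4 to C2. C2 carries O1 as a carbonyl oxygen, and C5 carries a second carbonyl oxygen, which has no label. The two carbonyl carbons are neighbours, joined by C2-C5.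

Which groups stand on the reacting atoms? C3 bears a methyl group. C4 bears a dioxolane ring, joined through the carbon between that ring's two oxygens. That carbon also carries one hydrogen. The substituent ring is five-membered as well. No hydrogen stands on any atom of the reactant's other ring. C3 keeps its methyl group and C4 keeps its dioxolane ring from one side of the reaction to the other.

Which bonds break, and what forms? Two bonds break, O8-C2 and C2-C5. Both belong to C2, so C2 leaves the ring and takes O1 with it. No bond forms between atoms that were unbonded in the reactant. The departing pair is `[C-:2]#[O+:1]`: C2-O1 goes from the double bond of the reactant to a triple bond, drawn with a formal negative charge on C2 and a formal positive charge on O1.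

What becomes of the four ring atoms that remain? They now form an open chain running O8, C4, C3, C5. O8-C4 rises to a double bond, which makes C4 a ketone carbon between the dioxolane ring and C3. C3-C4 drops to a single bond. C5-C3 rises to a double bond, and C5 with its unlabelled oxygen forms the ketene end of the chain. That chain is `CC(=C=O)C(=O)C1OCCO1`, and one reactant has become two products.

Counted from the minimum at the reactant end of the path, the energies are electronic, at B3LYP-D3(BJ)/def2-SVP in the gas phase; how far a bond has come is measured by the share made of its change in Wiberg bond order from end to end of the path. The step has a barrier of 30.7 kcal/mol and a reaction energy of +20.5 kcal/mol. The saddle point has O8-C2 at 2.10 Å (bond order 0.23) and C2-C5 at 2.09 Å (bond order 0.35). The 158 steps of its class, computed alike, have a median of 69% for how far the two breaking bonds have come at the saddle point, and eight of ten lie between 65% and 74%; here it is 69% on the mean: this step lies inside that span. Of these steps the half with a reaction energy of +18.8 kcal/mol or under has its saddle points at a median of 67%, the other half at 72%: in this class the bonds have come less far at the saddle points of the less uphill steps; this step is of the more uphill half. The 87 classes computed alike, cut in three by their median reaction energies: in the most downhill third (-107.9 kcal/mol to -31.5 kcal/mol) the classes' saddle points lie at a median of 27%, in the middle third at 39%, in the third at the uphill end (-9.5 kcal/mol to +39.7 kcal/mol) at 51%; this step's class, at +18.8 kcal/mol, is of the last third; for related steps textbooks know this direction, the more downhill the earlier the saddle point, as the Hammond postulate. Over the steps of this step's class the bond in O8-C2's place is the further along at the saddle point in 78 of every 100, the one in C2-C5's place in 0; in 22 the two are level or no call can be made; in this step O8-C2 is the further along. Eight of ten or more of the steps of this step's class keep within 5 points of its median; allow for as much on a next step of the class; less far the less uphill that next step is.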